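`[CH:3]#[N+:9][NH-:5].CC(=O)N[C:4](C)=[CH2:6]`

On C4 sit a methyl group and the nitrogen of an acetamide, and C6 beside it is a bare methylene end. That molecule is `CC(=O)N[C:4](C)=[CH2:6]`, an enamide: its amide nitrogen carries one hydrogen and the acetyl group, and its double bond joins C4 to C6. The other molecule, `[CH:3]#[N+:9][NH-:5]`, carries only hydrogens. C3 has one, N5 has one, and N9 between them has none. It is a three-atom chain of carbon, nitrogen and nitrogen, neutral overall, drawn with a formal plus on N9 and a formal minus on N5.

The whole step as drawn: `[CH:3]#[N+:9][NH-:5].CC(=O)N[C:4](C)=[CH2:6]>>CC(=O)N[C@:4]1(C)[CH:3]=[N:9][NH:5][CH2:6]1`. Two bonds form in it. C3-C4 forms between the carbon end of the chain and the carbon bearing the methyl and amide groups, and N5-C6 forms between the nitrogen end of the chain and the methylene carbon. C4-C6 drops to a single bond. C3-N9, drawn triple in the chain, is a double bond in the product. The reacting atoms C3, N9, N5, C6 and C4 make up a ring of five atoms at the transition state.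

The product is `CC(=O)N[C@:4]1(C)[CH:3]=[N:9][NH:5][CH2:6]1`. Its ring of five atoms reads C4, C3, N9, N5, C6 and back to C4, with the two nitrogens adjacent. C3 keeps its hydrogen, and N5 keeps its own and carries no formal charge now, as N9 carries none. C6 is a ring methylene. C4 has become a ring carbon with four different neighbours, drawn as a stereocentre: C3, C6, the methyl group and the amide nitrogen. The acetamide stays whole, outside the ring, attached at C4.

This reaction's class has a card, which rests on 33 reactions of our own computing; each is, as drawn, a 1,3-dipolar cycloaddition of a nitrile imine to an alkene, and has a path that joins its two ends; all of them are computed here along the path that bonds the substituted carbon of the alkene to the carbon end of the dipole, and pair a nitrile imine with a 1,1-disubstituted alkene, allene, a doubly activated cyclic alkene or a doubly activated open-chain alkene. Energies are electronic energies at ωB97M-V/def2-TZVP//B3LYP-D3(BJ)/def2-SVP in the gas phase; a barrier counts from the separated molecules. Eight of ten barriers of the card lie between 3.4 kcal/mol and 11.7 kcal/mol; the median is 7.8 kcal/mol. How far such an estimate carries, the members show: left out in turn and given the median of the others, they are missed by 3.2 kcal/mol on the mean; for 39% of them the estimate lies within two kcal/mol. The card's estimate for this reaction, made without it, comes to 7.7 kcal/mol. Computed for this reaction itself, the barrier is 10.2 kcal/mol. This barrier lies inside the span in which eight of ten of the card's barriers lie. At 2.5 kcal/mol too low, the estimate's miss is smaller than the card's mean error of 3.2 kcal/mol. At the saddle point, C3-C4 measures 2.29 Å to 2.45 Å in eight of ten of the card's reactions, 2.35 Å by the card's estimate and 2.27 Å in the calculation; N5-C6 measures 2.18 Å to 2.43 Å in eight of ten of the card's reactions, 2.36 Å by the card's estimate and 2.36 Å in the calculation. By how far its bonds have changed, this is an early transition state.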